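`C[CH2:3][S:7][S@:5](c1cc(F)cc(F)c1)=[O:2]`

The bonds to be made and broken are H3-O2, H3-C3 and S7-S5, with their heavy atoms all labelled in `C[CH2:3][S:7][S@:5](c1cc(F)cc(F)c1)=[O:2]>>C[CH:3]=[S:7].Fc1cc(F)cc([S:5][OH:2])c1`.

The step drawn here, read from left to right, is a syn elimination of a thiosulfinate over five centres, giving a thiocarbonyl compound and a sulfenic acid.

What is the starting molecule? It is `C[CH2:3][S:7][S@@:5](=[O:2])c1cc(F)cc(F)c1`, one neutral molecule with a stereocentre at S5. S5 carries O2, drawn as a double bond, then a phenyl ring with a fluorine atom at each of its two meta positions, and S7. S7 joins S5 to C3. C3 carries a methyl group, H3 and a second hydrogen.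

Which atoms take part? They form a chain of five, O2, S5, S7, C3 and H3, with O2 at one end and H3 at the other.

What happens to that chain? H3-C3 breaks and H3-O2 forms, so H3 passes from carbon to oxygen. S7-S5 breaks, and the molecule comes apart into two.

What comes out? One product is `C[CH:3]=[S:7]`, where C3-S7 rises to a double bond and C3 bears the methyl group and one hydrogen. The other is `[OH:2][S:5]c1cc(F)cc(F)c1`, where O2 bears the former H3 and S5 bears O2 through a single bond.

The two barriers told here count from the reactant at its lowest located minimum; in this class one molecule passes through the saddle point; all at B3LYP-D3(BJ)/def2-SVP in the gas phase, the geometries and harmonic frequencies too.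

At absolute zero the vibrations still hold energy, the zero-point energy; its change up to the saddle point corrects the electronic barrier.

This step's correction, -3.8 kcal/mol, is the barrier with zero-point energy, 13.6 kcal/mol, less the electronic barrier, 17.4 kcal/mol.

With 96 of the class's steps counted the median correction is -3.5 kcal/mol; four in five range from -3.9 kcal/mol to -3.3 kcal/mol; the step told here lies inside that range.

Once 3.5 kcal/mol was taken off, the electronic barrier came within the margin, 0.4 kcal/mol, of the barrier with zero-point energy in at least four of five counted steps; estimate a further step likewise.

Here: 13.9 kcal/mol with the median correction, 13.6 kcal/mol by the calculation: 0.3 kcal/mol apart, inside the margin. A basis as small as def2-SVP describes oxidised sulfur poorly. B3LYP-D3(BJ)/def2-SVP puts this step's electronic barrier too low: on the same geometries ωB97M-V/def2-TZVP gives 29.2 kcal/mol.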